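Student: When somebody quotes the barrier of a ring closure, which number is that, given that one saddle point can carry several?

Tutor: Let us start from the drawing, `c1ccc([C:3]#[N+:9][N-:6][C:4](c2ccoc2)=[CH2:8])cc1>>c1ccc([C:3]2=[N:9][N:6]=[C:4](c3ccoc3)[CH2:8]2)cc1`. On the left, C3 carries a phenyl ring and stands in a triple bond to N9, which has the positive formal charge. N6, the neighbour of N9, has the negative formal charge. C4 carries a furan ring and stands in a double bond to C8, a methylene end. The chain C3, N9, N6, C4, C8 has its two ends at C3 and C8. On the right, C3-C8 is a new bond. N6-C4 rises to a double bond, C4-C8 drops to a single bond, and C3-N9 is drawn double. The product holds a five-membered ring, with the phenyl and furan rings attached to it.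

As drawn, from left to right, this step is a 1,5-electrocyclisation of an N-vinyl nitrile imine.

So what is open? How high does the saddle point stand above the starting structure? How does that number move from one method to another on unchanged structures? What does a surrounding solvent do to it? And where does the step end?

A barrier is an energy difference, and it needs a definition before it can have a value. What follows is electronic energy at ωB97M-V/def2-TZVP on geometries from B3LYP-D3(BJ)/def2-SVP in the gas phase wherever nothing else is named, with each barrier counted from the reactant at its lowest located minimum. On those terms, the ring closure has a barrier in electronic energy above the reactant at its lowest located minimum at ωB97M-V/def2-TZVP//B3LYP-D3(BJ)/def2-SVP in the gas phase that comes to 13.3 kcal/mol.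

Next, the method behind the energy is the thing to vary. Keeping the structures of the saddle point and of the minima on both sides as B3LYP-D3(BJ)/def2-SVP gave them, the barrier in electronic energy above the reactant at its lowest located minimum in the gas phase is 16.5 kcal/mol at B3LYP-D3(BJ)/def2-SVP, 15.4 kcal/mol at B3LYP/6-31G(d), 13.5 kcal/mol at B3LYP-D3(BJ)/6-31G(d), 15.3 kcal/mol at PBE0-D3(BJ)/def2-TZVP and 13.3 kcal/mol at ωB97M-V/def2-TZVP. Each entry can also be read against the method that supplied the geometries. For one of them, in electronic energy in the gas phase, the change from B3LYP-D3(BJ)/def2-SVP to B3LYP-D3(BJ)/6-31G(d)//B3LYP-D3(BJ)/def2-SVP lowers the barrier, counted from the reactant at its lowest located minimum, by 3.0 kcal/mol. For another, in electronic energy in the gas phase, the change from B3LYP-D3(BJ)/def2-SVP to PBE0-D3(BJ)/def2-TZVP//B3LYP-D3(BJ)/def2-SVP lowers the barrier, counted from the reactant at its lowest located minimum, by 1.2 kcal/mol.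

Last comes the surrounding medium, which enters as a continuum around the molecule. For the first solvent, going from the gas phase to a conductor-like polarizable continuum model of acetonitrile at B3LYP-D3(BJ)/def2-SVP, in electronic energy, moves the barrier, counted from the reactant at its lowest located minimum, by 0.1 kcal/mol, which counts as about the same. With its second model, going from the gas phase to the SMD (solvation model based on density) continuum model of acetonitrile at B3LYP-D3(BJ)/def2-SVP, in electronic energy, moves the barrier, counted from the reactant at its lowest located minimum, by 0.1 kcal/mol, which counts as about the same. For the other solvent, going from the gas phase to a conductor-like polarizable continuum model of toluene at B3LYP-D3(BJ)/def2-SVP, in electronic energy, moves the barrier, counted from the reactant at its lowest located minimum, by 0.1 kcal/mol, which counts as about the same. With its second model, going from the gas phase to the SMD (solvation model based on density) continuum model of toluene at B3LYP-D3(BJ)/def2-SVP, in electronic energy, moves the barrier, counted from the reactant at its lowest located minimum, by 0.4 kcal/mol, which counts as about the same.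

That leaves the end of the path, the closed ring. The step has a reaction energy of -40.8 kcal/mol in electronic energy between the minima at the two ends of the path at B3LYP-D3(BJ)/def2-SVP in the gas phase. It also has a reaction energy of -51.2 kcal/mol in electronic energy between the minima at the two ends of the path at ωB97M-V/def2-TZVP//B3LYP-D3(BJ)/def2-SVP in the gas phase.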